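`O=[C:7]([CH:8]=[N+:5]=[N-:4])[CH2:9]C1OCCO1>>[N:4]#[N:5].O=[C:7]=[CH:8][CH2:9]C1OCCO1`

`CC(C)(C)OC(=O)[CH2:9][C:7](=O)[CH:8]=[N+:5]=[N-:4]>>CC(C)(C)OC(=O)[CH2:9][CH:8]=[C:7]=O.[N:5]#[N:4]`

Read from left to right, both reactions drawn here are of one class: each is a Wolff rearrangement.

The 1,3-dioxolan-2-yl member and the tert-butoxycarbonyl member share one reacting core: a diazo ketone in which the carbonyl carbon C7 carries the diazo carbon C8 on one side and the methylene carbon C9 on the other. C8 bears one hydrogen and the diazo unit, with N5 bonded to C8 and N4 at the end of the chain. Three drawn bonds change in each reaction. C8-N5 breaks, C9-C7 breaks, and C9-C8 forms, so C9 passes from C7 to the neighbouring carbon C8. C7-C8 rises to a double bond, N4-N5 rises to a triple bond, and C7 keeps its oxygen. The two members differ in the one group on C9, an atom that loses one bond and gains another. In the 1,3-dioxolan-2-yl member that group is a five-membered ring of three carbons and two oxygens, attached through the carbon between the two oxygens. In the tert-butoxycarbonyl member it is an ester group, attached through its carbonyl carbon and carrying a tert-butyl group on the ester oxygen. The products of each reaction are dinitrogen, from N4 and N5, and a ketene, with C7 doubly bonded to its oxygen and to C8, and with C9 and its group on C8.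

All barriers here are electronic energies in the gas phase; either member's barrier starts from the reactant at its lowest located minimum; gaps of 1.0 kcal/mol or less are left uncalled; the geometries come from B3LYP-D3(BJ)/def2-SVP for both levels. For the 1,3-dioxolan-2-yl member the barrier at B3LYP-D3(BJ)/def2-SVP is 44.4 kcal/mol, for the tert-butoxycarbonyl member it is 45.1 kcal/mol; with 0.7 kcal/mol between the two, the barriers are too close to call. At B3LYP-D3(BJ)/def2-TZVP one finds a barrier of 38.0 kcal/mol for the 1,3-dioxolan-2-yl member and of 39.2 kcal/mol for the tert-butoxycarbonyl member; the gap is 1.2 kcal/mol, and the lower barrier is the 1,3-dioxolan-2-yl member's. With the change of level the 1,3-dioxolan-2-yl member's barrier moves by -6.4 kcal/mol and the tert-butoxycarbonyl member's by -5.9 kcal/mol; the tert-butoxycarbonyl member's barrier less the 1,3-dioxolan-2-yl member's makes a gap of +0.7 kcal/mol before the change and of +1.2 kcal/mol after, a move of 0.5 kcal/mol. Among 135 counted pairs that 108 reactions of the class form, a single barrier moves by a median of 5.9 kcal/mol, the gap of a pair by a median of 0.6 kcal/mol, signs left aside; eight of ten gaps stay within 1.1 kcal/mol; where the gap is called at B3LYP-D3(BJ)/def2-SVP, in 64 pairs, the order holds at B3LYP-D3(BJ)/def2-TZVP in 52, turns in none and is too close to call in 12; the count takes in this pair too. When a further pair of the class is taken up, the gap at B3LYP-D3(BJ)/def2-TZVP is estimated as the gap at B3LYP-D3(BJ)/def2-SVP, plus or minus 1.1 kcal/mol in eight cases of ten; a barrier by itself moves by 5.9 kcal/mol in the median, at least twice as far as a gap (0.6 kcal/mol); these numbers are on the change of level alone, not on how true either level is. This pair's own move of the gap, 0.5 kcal/mol, lies within the 1.1 kcal/mol that covers eight cases of ten; the order of the two is too close to call at B3LYP-D3(BJ)/def2-SVP and called at B3LYP-D3(BJ)/def2-TZVP, with the 1,3-dioxolan-2-yl member the lower.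

How often such an estimate holds was counted on some computed cases of the class; for further cases it may hold less often.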